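Bonds to make and break in `C=[C:3](C#N)[C:8](C)(O)[C-:9]=[NH2+:6]>>C=[C:3](C#N)/[C:9]([NH2:6])=[C:8](\C)O`: C9-C3 forms, C8-C3 breaks. The class of this step gathers steps that start from one molecule, drawn from a public data set and recomputed at one level, in each of which, as here, a carbon-carbon bond forms, a carbon-carbon bond breaks, a carbon-carbon single bond becomes a double bond and a carbon-nitrogen double bond becomes a single bond. Membership goes by the changing bonds and by which of them share an atom, not by what else the molecule bears; the largest member has 9 non-hydrogen atoms. The reactant is an open chain with no net charge. C3 carries a methylene end through a double bond, a cyano group, and a single bond to C8. C8 is a saturated carbon with four different neighbours: C3, C9, a methyl group and a hydroxyl group. C9 has two neighbours as drawn, C8 and N6, with no hydrogen on it and a formal negative charge. N6 is double-bonded to C9, carries two hydrogens and has a formal positive charge. C3 is the atom that changes partner, and at the saddle point C3, C8 and C9 form a three-membered ring with N6 outside it. C9-N6 drops to a single bond, and the two formal charges are gone. C9-C8 rises to a double bond. In the product C9 bears C3, an amino group and that double bond; C8 bears the methyl and hydroxyl groups on the double bond, which as drawn has C3 and the methyl group on the same side. B3LYP-D3(BJ)/def2-SVP, gas phase, for energies, geometries and harmonic frequencies alike; in this class one molecule passes through the saddle point, and both barriers count from the minimum at the reactant end of the path. The zero-point energy is the vibrational energy left at absolute zero; the saddle point's share less the starting point's is added to the electronic barrier. The electronic barrier of this step, 28.2 kcal/mol, becomes 26.2 kcal/mol with zero-point energy: the correction amounts to -2.0 kcal/mol. 114 of this class's steps give a median correction of -1.7 kcal/mol; their middle four fifths span -2.2 kcal/mol to -1.3 kcal/mol; the step told here lies inside that range. A margin of 0.5 kcal/mol around the electronic barrier less 1.7 kcal/mol took in at least four in five of these steps: keep it for a further step. For this step the median correction gives 26.5 kcal/mol, the computed barrier 26.2 kcal/mol: a gap of 0.3 kcal/mol, inside the margin.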